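How far along its path does the saddle point of this step lie, and where does it stand among the steps of its class? At the reactant end of the path, before any bond has started to change, the molecule is an open chain, and the step runs as drawn: `N#Cc1cccc(/[C:4]([CH:5]=[CH2:6])=[CH:3]/[CH:7]=[C:9]=O)c1>>N#Cc1cccc([C:4]2=[CH:5][CH2:6][C:9](=O)[CH:7]=[CH:3]2)c1`. The step drawn here, read from left to right, is a six-electron ring closure of a dienylketene to a cyclohexa-2,4-dienone.

In the reactant, C4 has three carbon neighbours: an aryl ring, C5 and C3. The aryl ring is a benzene ring with a cyano group meta to its link to C4. C4 is joined to C3 by a double bond and to C5 by a single bond. C5 carries one hydrogen and is joined by a double bond to C6, a terminal methylene. C3 carries one hydrogen and is joined by a single bond to C7. C7 also carries one hydrogen and is joined by a double bond to C9. C9 has no hydrogen and holds the oxygen by a second double bond, which makes it the ketene carbon. The two ends of the chain are therefore C6 and C9. C6 bears only its two hydrogens, and C9 bears only the oxygen.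

The product is a ketone built on a six-membered ring of carbon atoms. Going round that ring, one meets C9, C7, C3, C4, C5 and C6, and then C9 again.

One bond forms, C9-C6, and it joins the two chain ends. No bond breaks. C7-C3 rises to a double bond, and C4-C5 rises to a double bond. C9-C7 drops to a single bond, C3-C4 drops to a single bond, and C5-C6 drops to a single bond. The carbon-oxygen double bond on C9 is drawn on both sides, and in the product it is the ketone group. No hydrogen changes its carbon. C6 ends as a ring methylene next to the carbonyl carbon C9, and C7 keeps its hydrogen on the other side of C9. C4 keeps the aryl ring with its cyano group.

Counted from the minimum at the reactant end of the path, the energies are electronic, at B3LYP-D3(BJ)/def2-SVP in the gas phase; how far a bond has come is measured by the share made of its change in Wiberg bond order from end to end of the path. 7.0 kcal/mol up to the saddle point, -27.6 kcal/mol from end to end of the path. At the saddle point C9-C6 measures 2.20 Å (bond order 0.28). There the forming bond has come 28% of its way; in its class, 94 steps computed alike, the median is 28% and eight of ten lie between 25% and 29%: this step lies at that median. Of these steps the half with a reaction energy of -28.2 kcal/mol or under has its saddle points at a median of 27%, the other half at 28%: within a point of each other: in this class the two halves do not part; this step is of the less downhill half. Beside two other classes computed alike, from the most downhill on, each with its median reaction energy and the median of how far the bonds have come at its saddle points: 258 steps of the kind a 1,3-dipolar cycloaddition of an azomethine ylide to an alkene: -43.0 kcal/mol, 27%; this step's own class, 94 steps: -28.2 kcal/mol, 28%; 284 steps of the kind a four-electron ring opening of a 1-azetine: -6.2 kcal/mol, 46%. Within 3 points of the median of this step's class: there lie eight of ten or more of its steps, and so much a next step of the class has to allow for.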